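Two bonds have to be dealt with in `[BH3-:5][O+:8]=[CH2:7]>>[BH2:5][O:8][CH3:7]`: H5-C7 has to be made and B5-H5 has to be broken. The step drawn here, read from left to right, is a hydride shift from boron to carbon in the Lewis adduct of a borane and a carbonyl compound.

Start with the left-hand side, `[BH3-:5][O+:8]=[CH2:7]`. I read it as a chain of three heavy atoms, B5, O8 and C7, with nothing on it but hydrogen. B5 carries three hydrogens, and one of them is H5, the one that travels. The fourth bond of B5 goes to O8, and the drawing gives B5 a formal negative charge. O8 is the carbonyl oxygen. It holds a double bond to C7 and a single bond to B5, and the drawing gives it a formal positive charge. C7 is the carbonyl carbon, and it carries two hydrogens. There is no alkyl or aryl group on C7 or on B5. The two formal charges cancel, and the molecule as a whole carries no net charge.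

Now the change itself. B5 and C7 are both bonded to O8 and are not bonded to each other, so H5 passes from one end of the chain to the other. B5-H5 breaks, H5-C7 forms, and C7-O8 drops to a single bond in the same step. B5-O8 is drawn as a single bond on both sides of the arrow.

The product, `[BH2:5][O:8][CH3:7]`, is drawn free of formal charges. Its new bond is H5-C7: C7 now bears three hydrogens, a methyl group on O8, and B5 bears two hydrogens and O8.

Gas phase, electronic energies, barriers from the reactant at its lowest located minimum; the geometries come from B3LYP-D3(BJ)/def2-SVP. This step's barrier is 14.6 kcal/mol at M06-2X/def2-TZVP and 14.2 kcal/mol at ωB97M-V/def2-TZVP: it moves by -0.4 kcal/mol. Over 151 steps of the class, computed alike, that change has a median of 0.0 kcal/mol; its middle eight tenths run from -0.3 kcal/mol to +0.3 kcal/mol: this step lies under the lower end of that span. The class's median move, 0.0 kcal/mol, is small: what counts on a next step of this class computed alike is the allowance: the barrier at M06-2X/def2-TZVP with the median added came within 0.3 kcal/mol of the barrier at ωB97M-V/def2-TZVP in eight of ten or more of these steps. This step's own sum, 14.6 kcal/mol, misses its barrier at ωB97M-V/def2-TZVP by 0.4 kcal/mol: more than the allowance; without the median added the miss is 0.4 kcal/mol; this step is itself among the 151 steps counted.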